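`CO[C:5]1=[C:8](C)[C@@H:9]2[C:3](C)=[CH:6][C@H:11]1[C:1](=O)[O:4]2`

We have two bonds to break here, C11-C1 and C9-O4, and no bond to form between atoms that start apart. Let us put `CO[C:5]1=[C:8](C)[C@@H:9]2[C:3](C)=[CH:6][C@H:11]1[C:1](=O)[O:4]2` on the board. The six-membered carbon ring runs C5, C8, C9, C3, C6, C11, with the methoxy group on C5 and methyl groups on C8 and C3. C5-C8 and C6-C3 are its two drawn double bonds. C1 and O4 make the bridge from C11 across to C9. With C11-C1 and C9-O4 gone, the bridge leaves as carbon dioxide, `O=[C:1]=[O:4]`, in which O4-C1 rises to a double bond. The carbon ring stays behind as the benzene ring of `COc1ccc(C)cc1C`.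

How high is the saddle point between these two sides, and how far does that number differ from level to level? The saddle point and the minima on both sides were optimised at B3LYP-D3(BJ)/def2-SVP, and each other level is a single point on those geometries. One convention for all of us: what follows is electronic energy at B3LYP-D3(BJ)/def2-SVP in the gas phase wherever nothing else is named, with each barrier counted from the reactant at its lowest located minimum.

We take the shifts first. The next level keeps the functional's name and changes the basis set. Going from B3LYP-D3(BJ)/def2-SVP to B3LYP-D3(BJ)/6-31G(d)//B3LYP-D3(BJ)/def2-SVP, in electronic energy in the gas phase, moves the barrier, counted from the reactant at its lowest located minimum, by 0.8 kcal/mol, which counts as about the same. The level after that carries another functional's name and another basis set. Going from B3LYP-D3(BJ)/def2-SVP to PBE0-D3(BJ)/def2-TZVP//B3LYP-D3(BJ)/def2-SVP, in electronic energy in the gas phase, raises the barrier, counted from the reactant at its lowest located minimum, by 2.3 kcal/mol.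

Now the barriers, in the same order. For the loss of carbon dioxide from `COC1=C(C)[C@H]2OC(=O)[C@@H]1C=C2C`, the calculation gives an 11.4 kcal/mol barrier in electronic energy above the reactant at its lowest located minimum at B3LYP-D3(BJ)/def2-SVP in the gas phase. The single point with the changed basis set yields a 10.6 kcal/mol barrier in electronic energy above the reactant at its lowest located minimum at B3LYP-D3(BJ)/6-31G(d)//B3LYP-D3(BJ)/def2-SVP in the gas phase. The last single point yields a 13.7 kcal/mol barrier in electronic energy above the reactant at its lowest located minimum at PBE0-D3(BJ)/def2-TZVP//B3LYP-D3(BJ)/def2-SVP in the gas phase.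

Now the two sides as whole molecules, the bicyclic reactant against the benzene ring and carbon dioxide. Our starting level has a reaction energy in electronic energy between the separate, relaxed molecules of the two sides at B3LYP-D3(BJ)/def2-SVP in the gas phase that comes to -46.9 kcal/mol. The changed basis set brings a reaction energy in electronic energy between the separate, relaxed molecules of the two sides at B3LYP-D3(BJ)/6-31G(d)//B3LYP-D3(BJ)/def2-SVP in the gas phase that comes to -45.7 kcal/mol. The last level brings a reaction energy in electronic energy between the separate, relaxed molecules of the two sides at PBE0-D3(BJ)/def2-TZVP//B3LYP-D3(BJ)/def2-SVP in the gas phase that comes to -43.5 kcal/mol.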